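In `[CH:4]#[N+:1][O-:6].FC(F)(F)[CH:3]=[O:5]>>FC(F)(F)[C@@H:3]1[O:6][N:1]=[CH:4][O:5]1`, the bonds that have to be made are C4-O5 and O6-C3. The step drawn here, read from left to right, is a 1,3-dipolar cycloaddition of a nitrile oxide to a carbonyl group. Two molecules stand on the left. One is a three-atom chain in which C4, bearing one hydrogen, is triple-bonded to N1, with a formal positive charge on N1 and a formal negative charge on O6. The other is trifluoroacetaldehyde, whose carbonyl carbon C3 carries a hydrogen and the trifluoromethyl group and is double-bonded to O5. The ends of the chain are C4 and O6, those of the carbonyl group are C3 and O5, and each new bond joins a carbon of one partner to an oxygen of the other. One molecule stands on the right, a five-membered ring of C3, O6, N1, C4 and O5 that bears no formal charges. Neither of the drawn multiple bonds comes apart entirely: O5-C3 drops to a single bond, and C4-N1, triple on the left, is a double bond on the right. C3 is a stereocentre in the ring, drawn with one configuration. Everything here is at B3LYP-D3(BJ)/def2-SVP in the gas phase, the geometries and harmonic frequencies too; the class is one in which two molecules become one; both reaction energies are taken between the separate, relaxed molecules of the two sides, the reactant side's energy being taken off the product side's. This step's reaction energy: -36.8 kcal/mol in electronic energy, -31.6 kcal/mol with zero-point energy; the correction is +5.2 kcal/mol. Joining two molecules into one turns part of their free motion into vibrations; each vibration holds zero-point energy even at absolute zero, and the product side carries more of that energy. Taking every class together, over 22,029 computed steps in which two molecules become one, none larger than 28 non-hydrogen atoms, the median correction is +4.5 kcal/mol, four in five from +3.4 kcal/mol to +5.6 kcal/mol; for a step whose class is not counted, that gives: electronic reaction energy plus 4.5 kcal/mol, margin 1.1 kcal/mol. That margin comes from the classes counted, most of them cycloadditions, and holds less often outside them. Narrowed to this class (73 counted steps) the median correction is +3.8 kcal/mol and four in five fall between +3.1 kcal/mol and +4.8 kcal/mol; this step's own correction lies over that range. The finer rule puts the reaction energy with zero-point energy of a further step of the class at its electronic reaction energy plus 3.8 kcal/mol, margin 1.0 kcal/mol, as far as that range reaches from the median; what the margin covers is the correction's spread, not the error of a reaction energy. Here the rule by the count of molecules yields -32.3 kcal/mol and the calculation -31.6 kcal/mol: a gap of 0.7 kcal/mol, inside that rule's margin of 1.1 kcal/mol. With the class's median instead, -36.8 kcal/mol plus 3.8 kcal/mol makes -33.0 kcal/mol, 1.4 kcal/mol away from the computed -31.6 kcal/mol, outside the class's margin of 1.0 kcal/mol; of the two the rule by the count of molecules lands nearer.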